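Faced with `CC[B:8](CC)[CH2:1][C:6](c1ccco1)=[O:5]>>CC[B:8](CC)[O:5][C:6](c1ccco1)=[CH2:1]`, the forecaster thought of B8 as a strongly electrophilic center with an empty orbital, since it bears two ethyl groups and no heteroatom, eager to accept a lone pair from the carbonyl oxygen O5.

As drawn, from left to right, this step is a 1,3-shift of boron from carbon to oxygen in an alpha-boryl ketone.

Worth writing out what is drawn, for later. On the left, B8 carries its two ethyl groups and the methylene carbon C1, and C1 is joined to the carbonyl carbon C6, which bears the furan ring. On the right, B8 carries the same two ethyl groups and O5, and O5 now has one bond to C6 and one to B8. C1 has become a methylene end. Boron has three neighbours on both sides as drawn, and the furan ring stays on C6 throughout. Two bonds are at stake: B8-O5 forms and B8-C1 breaks. Alongside them, C1-C6 rises to a double bond and C6-O5 drops to a single bond.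

The forecaster reasoned that the approach of O5 toward B8 would cost little. It assumed a boron-oxygen bond to be much stronger than a boron-carbon bond, so the step should run strongly downhill. Because of that driving force and the pull of boron toward oxygen, the transition state was expected to be early. B8-C1 should stay near its normal length there, while B8-O5 should still be long next to the final single bond. The forecaster concluded that the barrier would be low.

Geometry comes next, starting with the bond that breaks. The calculation has B8-C1 at 1.60 Å at the reactant end of the path. Then comes B8-C1 at 1.91 Å at the transition state. The forecast of 1.92 Å for B8-C1 proved 0.01 Å too long, which counts as a hit. Even so, the bond has stretched further than the forecaster's qualitative guess of a near-normal length suggested.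

Turning to the bond that forms, the optimised structure has B8-O5 at 1.56 Å. The forecast of 1.95 Å for B8-O5 proved 0.39 Å too long. The path closes with B8-O5 at 1.37 Å at the product end of the path.

How far has each bond come? By bond order is meant the Wiberg bond order in the IAO basis, by charge the IAO charge, at B3LYP-D3(BJ)/def2-SVP. The computed structure has B8-O5 with a bond order of 0.74 at the transition state and B8-C1 with a bond order of 0.53. In the carbon-oxygen framework it has C1-C6 with a bond order of 1.30 and C6-O5 with a bond order of 1.27. As progress, B8-O5 has covered 61% of the way to its product bond order, and B8-C1 has covered 44% of the way to its product bond order. At the transition state, B8-C1 is less advanced than B8-O5. On average the two forming and breaking bonds stand at 53% of their change in bond order at the transition state, with a synchronicity of 0.84 at the transition state.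

Now the position of the transition state on the path. The blind forecast that the transition state would be early does not hold: this is a central transition state.

Charges next, each beside its reactant value. For O5 the calculation sets -0.44 e on O5 at the reactant end of the path beside -0.37 e on O5 at the transition state. For B8 the pair is 0.36 e on B8 at the reactant end of the path and 0.32 e on B8 at the transition state.

Last, the energies. Unless something else is named, barriers are counted from the minimum at the reactant end of the path and given in electronic energy, in the gas phase, at ωB97X-D/def2-SVP//B3LYP-D3(BJ)/def2-SVP. Over the whole step the calculation arrives at a reaction energy that comes to -13.3 kcal/mol in electronic energy between the minima at the two ends of the path at ωB97X-D/def2-SVP//B3LYP-D3(BJ)/def2-SVP in the gas phase. The climb to the transition state comes out as a 9.2 kcal/mol barrier in electronic energy above the minimum at the reactant end of the path at ωB97X-D/def2-SVP//B3LYP-D3(BJ)/def2-SVP in the gas phase. The blind forecast of 11.0 kcal/mol for the barrier in electronic energy above the minimum at the reactant end of the path at ωB97X-D/def2-SVP//B3LYP-D3(BJ)/def2-SVP in the gas phase proved 1.8 kcal/mol too high, which counts as a hit.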